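`O=[C:3]=[CH:9]Br.Clc1ccccc1[CH:6]=[O:2]>>O=[C:3]1[C@H:9](Br)[C@@H:6](c2ccccc2Cl)[O:2]1`

`O=[C:3]=[CH:9]Br.FC(F)[CH:6]=[O:2]>>O=[C:3]1[C@H:9](Br)[C@@H:6](C(F)F)[O:2]1`

The pair shown is made of two reactions of a single class: from left to right as drawn, a [2+2] cycloaddition of a ketene with a carbonyl compound to a beta-lactone each time.

Same in both: the ketene on the left-hand side, with bromine and hydrogen on C9 and a terminal oxygen on C3, and an aldehyde whose carbon C6 is double-bonded to O2 and carries one hydrogen. Each left-hand side is two separate molecules; each right-hand side is one molecule, a beta-lactone with a four-membered ring. The atoms of that ring are C3, C9, C6 and O2. Two bonds form, and neither exists on the left-hand side: C9-C6 and C3-O2. C9-C3 drops to a single bond. C6-O2 drops to a single bond. Every pair of atoms joined on the left-hand side is still joined on the right-hand side.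

The one changed group is on C6. The 2-chlorophenyl member has a 2-chlorophenyl group there, and the difluoromethyl member has a difluoromethyl group. On the left-hand side, the group is on the aldehyde carbon; on the right-hand side, it is on the ring carbon C6, bonded to O2 and C9. Either way, it sits directly on an atom whose bonds change. In the 2-chlorophenyl member, the chlorine sits on the benzene ring carbon adjacent to the one bonded to C6. In the difluoromethyl member, both fluorines sit on the carbon bonded to C6.

The reaction energies compared are electronic ones, for the gas phase; the same structures, those optimised at B3LYP-D3(BJ)/def2-SVP, are used at both levels; both reaction energies are defined alike: the difference between the separate, relaxed molecules of the two sides, with the left-hand side subtracted; which member has the lower, that is the more negative, reaction energy is said only for differences above 1.0 kcal/mol.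

At B3LYP/def2-SVP, -27.2 kcal/mol is computed as the reaction energy of the 2-chlorophenyl member, -35.7 kcal/mol as that of the difluoromethyl member; the difluoromethyl member's reaction energy is the lower of the two, by 8.5 kcal/mol.

The 2-chlorophenyl member's reaction energy at B3LYP-D3(BJ)/def2-SVP amounts to -33.8 kcal/mol, the difluoromethyl member's to -40.4 kcal/mol, so that the difluoromethyl member lies 6.6 kcal/mol lower.

Run the difluoromethyl member's reaction forwards and the 2-chlorophenyl member's backwards, on paper: the energy of that exchange is the difluoromethyl member's reaction energy less the 2-chlorophenyl member's.

The step from B3LYP/def2-SVP to B3LYP-D3(BJ)/def2-SVP changes the reaction energy of the 2-chlorophenyl member by -6.6 kcal/mol and that of the difluoromethyl member by -4.7 kcal/mol; the difference reads -8.5 kcal/mol at B3LYP/def2-SVP and -6.6 kcal/mol at B3LYP-D3(BJ)/def2-SVP and so changes by 1.9 kcal/mol.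

Within the class (461 counted pairs from 357 reactions), one reaction energy shifts by 5.4 kcal/mol and a pair's difference by 0.9 kcal/mol (median sizes); in eight pairs out of ten the difference changes by 1.5 kcal/mol at most; ranking is possible at B3LYP/def2-SVP for 396 pairs: at B3LYP-D3(BJ)/def2-SVP the ranking comes out the same in 379, opposite in none, too close to call in 17; this pair is part of that count.

For a pair of the class that was not counted, take the difference as it stands at B3LYP/def2-SVP and use that value at B3LYP-D3(BJ)/def2-SVP: eight pairs out of ten stay within 1.5 kcal/mol; of the 396 ranked pairs the ranking survives in 379; single reaction energies are shifted at least twice as much, 5.4 kcal/mol against 0.9 kcal/mol in the median; the 1.5 kcal/mol reflects how the differences scatter, not how accurate either level is.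

Carried over unchanged, this pair's difference would be off by 1.9 kcal/mol, outside the 1.5 kcal/mol allowed; at B3LYP/def2-SVP as at B3LYP-D3(BJ)/def2-SVP, the lower reaction energy belongs to the difluoromethyl member.

How often such an estimate holds was counted on some computed cases of the class; for further cases it may hold less often.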